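The pentafluorophenyl member: `Fc1c(F)c(F)c([C:3]2([N+:7](=[O:8])[O-:1])CC[CH2:2]2)c(F)c1F>>[O:8]=[N:7][OH:1].Fc1c(F)c(F)c([C:3]2=[CH:2]CC2)c(F)c1F`

The cyclobutyl member: `C1CC([C:3]2([N+:7](=[O:8])[O-:1])CC[CH2:2]2)C1>>[O:8]=[N:7][OH:1].C1CC([C:3]2=[CH:2]CC2)C1`

As drawn, from left to right, either reaction is a five-centre loss of nitrous acid from a nitroalkane.

What stays the same in both reactions is the reacting core. In the pentafluorophenyl member and in the cyclobutyl member, the reactant is built on a saturated ring of four carbon atoms. C3, one carbon of that ring, carries the nitro group through N7. N7 bears a formal positive charge and the two oxygen atoms O8 and O1, with O8 drawn doubly bonded and O1 drawn with the formal negative charge. C2, the ring neighbour of C3, carries H2 as one of its two hydrogen atoms. The same changes are drawn for both reactions: H2-O1 forms, H2-C2 breaks and C3-N7 breaks. C2-C3 rises to a double bond.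

The one group that differs is the second substituent on C3. In the pentafluorophenyl member it is a benzene ring bearing five fluorine atoms, joined to C3 through a ring carbon. In the cyclobutyl member it is a cyclobutyl ring, joined to C3 through one of its carbons. In both reactions the group sits directly on a reacting atom. C3 is the carbon of the C3-N7 bond that breaks and of the double bond to C2.

The products are nitrous acid, drawn with the former H2 on O1 and with N7 bearing O8 and O1, and a cyclobutene with the double bond between C2 and C3 and the varied group still on C3.

A gap is called only where it is larger than 1.0 kcal/mol; both levels use one set of geometries, optimised at B3LYP-D3(BJ)/def2-SVP; the two barriers have the same kind of zero: the reactant at its lowest located minimum; electronic energy and the gas phase apply to every barrier here. At B3LYP/def2-SVP the barrier is 41.0 kcal/mol for the pentafluorophenyl member and 45.6 kcal/mol for the cyclobutyl member, a gap of 4.6 kcal/mol with the pentafluorophenyl member as the lower. For the pentafluorophenyl member the barrier at B3LYP-D3(BJ)/def2-SVP is 42.0 kcal/mol, for the cyclobutyl member it is 46.9 kcal/mol; the gap is 4.9 kcal/mol, and the lower barrier is the pentafluorophenyl member's. The barriers move by +1.0 kcal/mol for the pentafluorophenyl member and by +1.3 kcal/mol for the cyclobutyl member between B3LYP/def2-SVP and B3LYP-D3(BJ)/def2-SVP: the gap (the cyclobutyl member's barrier less the pentafluorophenyl member's) goes from +4.6 kcal/mol to +4.9 kcal/mol and so moves by 0.3 kcal/mol. Across 88 counted pairs of 93 reactions in this class, the sizes of the moves have these medians: 0.5 kcal/mol for a barrier, 0.5 kcal/mol for a gap; for eight of ten gaps the move is 1.6 kcal/mol or less; the order that is called at B3LYP/def2-SVP, in 48 pairs, stands at B3LYP-D3(BJ)/def2-SVP in 36, is turned round in none and is too close to call in 12; this pair is among those counted. With a further pair of the class in view, carry the gap over from B3LYP/def2-SVP to B3LYP-D3(BJ)/def2-SVP unchanged and allow 1.6 kcal/mol, which covers eight cases of ten; the barriers themselves move no further in this class: 0.5 kcal/mol in the median against 0.5 kcal/mol; what is counted is what the change of level does to a pair's gap, not the error of either level. This pair's own move of the gap, 0.3 kcal/mol, lies within the 1.6 kcal/mol that covers eight cases of ten; and the order stands: the lower barrier is the pentafluorophenyl member's at B3LYP/def2-SVP and at B3LYP-D3(BJ)/def2-SVP.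

How often such an estimate holds was counted on some computed cases of the class; for further cases it may hold less often.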